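`[H]/N=[CH:5]/[O:9]N.N=[C:1]=[O:4]`

Two bonds have to be made in this step, O9-C1 and C5-O4, and one has to be given up: C5-O9 breaks. The starting molecules are `[H]/N=[CH:5]/[O:9]N` and `N=[C:1]=[O:4]`. In the former, C5 carries an imine nitrogen and is joined through O9 to an amino group; in the latter, C1 stands between a nitrogen and O4, with a double bond drawn to each. The product `[H]/N=[C:1](/[O:4]/[CH:5]=N/[H])[O:9]N` has C1 placed between O9 and O4. O9 keeps its amino group and is now bound to C1, while O4 links C1 to C5. The bond C1-O4 drops to a single bond. The imine carbon C5 has thus exchanged one oxygen neighbour for another, and the carbon-oxygen unit of the second molecule has been inserted where C5-O9 stood.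

At the saddle point the reacting atoms C1, O4, C5 and O9 form a ring of four atoms. How high does such a saddle point lie above the two molecules? And how far does the answer depend on the level at which the energy is evaluated? One convention is needed for what comes next: the level is B3LYP-D3(BJ)/def2-SVP in the gas phase and the energies are given in electronic energy, unless something else is named; a barrier is counted from the separated molecules. The saddle point and the minima on both sides were optimised at that level, and the optimisation itself yields a 51.7 kcal/mol barrier in electronic energy above the separated molecules at B3LYP-D3(BJ)/def2-SVP in the gas phase.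

The remaining levels are single points on those structures, taken here in the order of their names. The nearest relative of the geometry's own level gives a 55.6 kcal/mol barrier in electronic energy above the separated molecules at B3LYP/def2-SVP//B3LYP-D3(BJ)/def2-SVP in the gas phase. As for the shift, in electronic energy in the gas phase, the change from B3LYP-D3(BJ)/def2-SVP to B3LYP/def2-SVP//B3LYP-D3(BJ)/def2-SVP raises the barrier, counted from the separated molecules, by 3.9 kcal/mol. Next in the series stands a 55.9 kcal/mol barrier in electronic energy above the separated molecules at M06-2X/def2-TZVP//B3LYP-D3(BJ)/def2-SVP in the gas phase. Against the level of the geometry, in electronic energy in the gas phase, the change from B3LYP-D3(BJ)/def2-SVP to M06-2X/def2-TZVP//B3LYP-D3(BJ)/def2-SVP raises the barrier, counted from the separated molecules, by 4.3 kcal/mol. The series closes with a 54.3 kcal/mol barrier in electronic energy above the separated molecules at ωB97M-V/def2-TZVP//B3LYP-D3(BJ)/def2-SVP in the gas phase. For this final entry, in electronic energy in the gas phase, the change from B3LYP-D3(BJ)/def2-SVP to ωB97M-V/def2-TZVP//B3LYP-D3(BJ)/def2-SVP raises the barrier, counted from the separated molecules, by 2.6 kcal/mol.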